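Notes to self: nitrone plus terminal alkyne, one group changed. Drawn out: `C1CC1[N+:1](=[CH2:4])[O-:8].FC(F)[C:7]#[CH:5]>>FC(F)[C:7]1=[CH:5][O:8][N:1](C2CC2)[CH2:4]1`. On the nitrone `C1CC1[N+:1](=[CH2:4])[O-:8]`, a cyclopropyl ring sits on N1, C4 is a bare methylene end, and O8 carries the formal negative charge. On the alkyne `FC(F)[C:7]#[CH:5]`, C5 is the terminal carbon with its hydrogen, and C7 carries the difluoromethyl group. The other member takes the same nitrone with `N#CC[C:7]#[CH:5]`, where C7 carries the cyanomethyl group. So the change sits directly on an atom that gains a bond. C4-C7 forms at C7, O8-C5 forms at the terminal carbon, C5-C7 drops to a double bond, and C4-N1 drops to a single bond. The drawn product is a ring of five atoms, with the varied group still on C7.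

What would one expect from the structures alone? The forecaster pictured the nitrone as the electron-rich partner and the alkyne as the electron-poor one. It reasoned that neither group would be conjugated with the triple bond. A stronger inductive pull on the triple bond should give a slightly lower transition state. The forecaster reasoned that two fluorines would pull somewhat harder than one cyano group. It expected the slender cyanomethyl group to answer by turning its dipole toward the nitrone nitrogen. The forecaster judged that these opposing effects would all be small. The forecaster expected nearly equal barriers, with the difluoromethyl member very slightly lower.

Here the level is ωB97M-V/def2-TZVP//B3LYP-D3(BJ)/def2-SVP in the gas phase, energies are told in electronic energy and a barrier is measured from the separated molecules, save where something else is named. On the two barriers side by side: the blind forecast that the two barriers would come out about the same does not hold: the barrier in electronic energy above the separated molecules at ωB97M-V/def2-TZVP//B3LYP-D3(BJ)/def2-SVP in the gas phase for the difluoromethyl member, 9.7 kcal/mol, is lower than that for the cyanomethyl member, 12.3 kcal/mol. The blind forecast of 0.6 kcal/mol for the gap between the two barriers in electronic energy above the separated molecules at ωB97M-V/def2-TZVP//B3LYP-D3(BJ)/def2-SVP in the gas phase came out 2.0 kcal/mol too small. For the one change on C7, the barrier in electronic energy above the separated molecules at ωB97M-V/def2-TZVP//B3LYP-D3(BJ)/def2-SVP in the gas phase of the cyanomethyl member lies 2.6 kcal/mol above that of the difluoromethyl member.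

Transition states next, each with the reacting atoms in a ring of five atoms. By bond order is meant the Wiberg bond order in the IAO basis, by charge the IAO charge, at B3LYP-D3(BJ)/def2-SVP. The group stands on C7. The bond to ask about next is C4-C7, and then O8-C5. C4-C7 and O8-C5 are about equally far along at the transition state of the difluoromethyl member. Across the pair, the two members are about the same in the share of its change in bond order that C4-C7 has made, the share of its change in bond order that O8-C5 has made, the charge on C4 and the charge on O8, all at the transition state. As for the place on the path, the transition state is early in both members.

Still open: the two alkyne carbons, C7 and C5. At the carbon bearing the group, the charge on C7 at the transition state of the difluoromethyl member, -0.14 e, is more negative than that at the transition state of the cyanomethyl member, -0.09 e. At the terminal carbon, the charge on C5 at the transition state of the difluoromethyl member, -0.12 e, is more positive than that at the transition state of the cyanomethyl member, -0.15 e.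

The step ends in `FC(F)C1=CON(C2CC2)C1` and `N#CCC1=CON(C2CC2)C1`. For the whole step, the reaction energy in electronic energy between the separate, relaxed molecules of the two sides at ωB97M-V/def2-TZVP//B3LYP-D3(BJ)/def2-SVP in the gas phase for the difluoromethyl member, -57.1 kcal/mol, is lower than that for the cyanomethyl member, -53.2 kcal/mol. Finally, for the same two transition states, the barrier in electronic energy above the separated molecules at B3LYP-D3(BJ)/def2-SVP in the gas phase for the difluoromethyl member, 5.1 kcal/mol, is lower than that for the cyanomethyl member, 7.5 kcal/mol.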